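Student: When one saddle point can be quoted as so many numbers, what is the barrier of this step?

Tutor: Start with the drawing: `C[C:6]#[N+:1][S-:4].CC[C:9](C=O)=[CH2:3]>>CC[C@@:9]1(C=O)[C:6](C)=[N:1][S:4][CH2:3]1`. As drawn, from left to right, this step is a 1,3-dipolar cycloaddition of a nitrile sulfide to an alkene. C9 carries an ethyl group and an aldehyde group, and its double bond runs to the terminal methylene carbon C3. C6 carries a methyl group and is drawn with a triple bond to N1, which is bonded to S4. C6-C9 forms, and S4-C3 forms. C9-C3 drops to a single bond. C6-N1 is drawn triple on the left and double on the right. The product is drawn with a five-membered ring.

What might one expect from these structures? The forecaster pictured the nitrile sulfide as a reactive dipole high in energy. It reasoned that a bond at the substituted C9 would cost something. It judged that the aldehyde would activate the alkene only weakly, which is probably mistaken, as a conjugated aldehyde is a strong pi acceptor. It concluded that the barrier should not be as low as for the most reactive dipole pairs. The forecaster reasoned that the dipole would lose its charge separation. It thought that two new sigma bonds would more than repay two pi bonds. It judged that the weak carbon-sulfur bond would temper the energy released, but that the high energy of the dipole should outweigh this.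

Now to the numbers, and one convention comes ahead of them: barriers are counted from the separated molecules; unless something else is named they are given in electronic energy, in the gas phase, at ωB97M-V/def2-TZVP//B3LYP-D3(BJ)/def2-SVP. The answer to start from is a 4.2 kcal/mol barrier in electronic energy above the separated molecules at ωB97M-V/def2-TZVP//B3LYP-D3(BJ)/def2-SVP in the gas phase. The blind forecast of 11.0 kcal/mol for the barrier in electronic energy above the separated molecules at ωB97M-V/def2-TZVP//B3LYP-D3(BJ)/def2-SVP in the gas phase came out 6.8 kcal/mol too high.

Next, change the kind of energy while the zero stays put. Zero-point energy brings a 5.4 kcal/mol barrier in electronic energy with zero-point energy above the separated molecules at ωB97M-V/def2-TZVP//B3LYP-D3(BJ)/def2-SVP in the gas phase. Enthalpy brings a 4.7 kcal/mol barrier in enthalpy above the separated molecules at ωB97M-V/def2-TZVP//B3LYP-D3(BJ)/def2-SVP in the gas phase. The free energy of activation is the Gibbs free energy of the transition state minus that of the starting species, at a stated temperature and standard state. The harmonic treatment yields a 17.4 kcal/mol barrier in free energy (harmonic, 1 atm) above the separated molecules at ωB97M-V/def2-TZVP//B3LYP-D3(BJ)/def2-SVP in the gas phase. Grimme's treatment of the low modes yields a 17.8 kcal/mol barrier in free energy (low modes after Grimme, 1 atm) above the separated molecules at ωB97M-V/def2-TZVP//B3LYP-D3(BJ)/def2-SVP in the gas phase. The molar standard state yields a 15.5 kcal/mol barrier in free energy (harmonic, 1 M) above the separated molecules at ωB97M-V/def2-TZVP//B3LYP-D3(BJ)/def2-SVP in the gas phase. Grimme's low modes in that standard state yield a 15.9 kcal/mol barrier in free energy (low modes after Grimme, 1 M) above the separated molecules at ωB97M-V/def2-TZVP//B3LYP-D3(BJ)/def2-SVP in the gas phase.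

Now move the zero. The minimum at the reactant end of the path is the complex of the two partners. From that minimum the climb is an 11.2 kcal/mol barrier in electronic energy above the complex of the two partners at ωB97M-V/def2-TZVP//B3LYP-D3(BJ)/def2-SVP in the gas phase. The free-energy count from there shows a 14.2 kcal/mol barrier in free energy (harmonic, 1 atm) above the complex of the two partners at ωB97M-V/def2-TZVP//B3LYP-D3(BJ)/def2-SVP in the gas phase. Counted from the complex of the two partners the barrier in electronic energy at B3LYP-D3(BJ)/def2-SVP in the gas phase is 9.7 kcal/mol higher than counted from the separated molecules. The depth of the complex is no sharp number here: in a double-zeta basis close partners borrow each other's basis functions, and that lowers both the complex and the transition state by a few kcal/mol against the separated molecules.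

Where does the step lead? The path has a reaction energy of -37.7 kcal/mol in electronic energy between the minima at the two ends of the path at ωB97M-V/def2-TZVP//B3LYP-D3(BJ)/def2-SVP in the gas phase. It also has a reaction energy of -27.4 kcal/mol in electronic energy between the minima at the two ends of the path at B3LYP-D3(BJ)/def2-SVP in the gas phase. The step ends on a reaction energy of -45.1 kcal/mol in electronic energy between the separate, relaxed molecules of the two sides at ωB97M-V/def2-TZVP//B3LYP-D3(BJ)/def2-SVP in the gas phase. The blind forecast of -47.0 kcal/mol for the reaction energy in electronic energy between the separate, relaxed molecules of the two sides at ωB97M-V/def2-TZVP//B3LYP-D3(BJ)/def2-SVP in the gas phase came out 1.9 kcal/mol too low, which counts as a hit.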